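We begin with what the drawing gives us: `c1cn(cc1)CCCCc1c([c:6]c2c(n(C)c3c2c2c(C(=O)NC2=O)c(-c2c(Cl)cccc2)c3)c1)OC[CH:5]=[CH2:1]>>C(Cc1c2[c:6]([C@@H:5](CO2)[CH2:1])c2c(c1)n(C)c1cc(c3C(=O)NC(c3c12)=O)-c1c(cccc1)Cl)CCn1cccc1`. C6 is the ring carbon that carries the open valence. Its neighbour on the ring bears the ether oxygen. That oxygen holds a methylene group, and the methylene holds C5, the inner carbon of the C1-C5 double bond, with C1 as the terminal methylene. One ring position along from the oxygen stands a butyl chain capped by a pyrrole ring.

As drawn, the step is a closure of a five-membered ring by an aryl radical at an allyl group.

One bond forms, C5-C6, and C1-C5 becomes a single bond.

What should we look for from the structures alone? The forecaster reasoned that an aryl radical should be very reactive. It argued that trading a weak pi bond for a strong sigma bond should give a low barrier. The forecaster judged that the imide carbonyl across the bay should add a small cost. It thought that freezing the rotations of the allyl group should cost some free energy as well. The forecaster pictured an early transition state and expected the forming C5-C6 bond to stay long.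

Now to the saddle point: how long are our two bonds there? The transition state shows C5-C6 of length 2.33 Å at the transition state, alongside C1-C5 measuring 1.34 Å in the transition structure. The guess of 2.30 Å for C5-C6 is 0.03 Å shorter than the calculated value. Beside this picture we set the reactant, with C1-C5 at 1.32 Å at the start of the path. In the product we read C1-C5 measuring 1.49 Å at the end of the path and C5-C6 measuring 1.52 Å at the product end.

We can turn to the energies. Barriers start from the path's first minimum, as gas-phase free energy (low modes treated after Grimme, 298 K, 1 atm). The neural network potential OrbMol v2 produced energies and structures.

How high does the barrier lie? For this step the computation yields a 3.2 kcal/mol barrier. The blind forecast of 7.0 kcal/mol for the barrier lies 3.8 kcal/mol over the calculated value. And where does the step leave us? We write on the board a -31.4 kcal/mol reaction energy between the path's two minima. A single initial conformer stands behind the barrier. The potential was fitted to ωB97M-V with def2-TZVPD.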